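`Fc1ccccc1[C:7]#[N+:3][S-:9].c1coc([C:5]#[CH:4])c1`

On the drawn structures, a fluorophenyl group sits on C7 of the nitrile sulfide `Fc1ccccc1[C:7]#[N+:3][S-:9]`, with its fluorine on the ring carbon adjacent to the one that holds C7, and a furan ring sits on C5 of the alkyne `c1coc([C:5]#[CH:4])c1`, joined through the ring carbon adjacent to the furan oxygen. In the nitrile sulfide, C7 is triple-bonded to N3, which carries a formal positive charge, and N3 is bonded to S9, which carries a formal negative charge and stands at the open end of the chain. C7 holds no hydrogen. In the alkyne, C5 and C4 are joined by the triple bond; C4 is the terminal carbon and holds one hydrogen, while C5 holds the furan ring and no hydrogen.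

The reaction as drawn is `Fc1ccccc1[C:7]#[N+:3][S-:9].c1coc([C:5]#[CH:4])c1>>Fc1ccccc1-[c:7]1[n:3][s:9][cH:4][c:5]1-c1ccco1`. Two bonds form in this one step: C7-C5 joins the carbon end of the nitrile sulfide to the substituted carbon of the alkyne, and S9-C4 joins its sulfur end to the terminal carbon. C7-N3 and C5-C4, both drawn as triple bonds in the reactants, stand as ring bonds in the product, with their triple bonds gone. No atom is lost, and the product carries no formal charges.

The product `Fc1ccccc1-[c:7]1[n:3][s:9][cH:4][c:5]1-c1ccco1` is an isothiazole, a five-membered ring in which nitrogen and sulfur are bonded to each other. Read round the ring, the atoms run N3, S9, C4, C5, C7 and back to N3. The fluorophenyl group stays on C7, adjacent to N3. The furan ring stays on C5, between C7 and C4. The hydrogen stays on C4, adjacent to S9. The two ring substituents stand on neighbouring carbons, and both the benzene ring and the furan ring are drawn unchanged.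

For this reaction's class there is a card, counted over 59 reactions that we computed ourselves; as drawn, each is a 1,3-dipolar cycloaddition of a nitrile sulfide to an alkyne, and each has a path that joins its two ends; all of them are computed here along the path that bonds the substituted carbon of the alkyne to the carbon end of the dipole, and vary in the group on the nitrile sulfide's carbon and in the group on the triple bond; of this reaction the same holds, and the card was counted without it. Energies are electronic energies at ωB97M-V/def2-TZVP//B3LYP-D3(BJ)/def2-SVP in the gas phase; a barrier counts from the separated molecules. The card's barriers have a median of 6.8 kcal/mol, which is the card's estimate for this reaction; eight of ten lie between 5.0 kcal/mol and 13.3 kcal/mol. How far such an estimate carries, the members show: left out in turn and given the median of the others, they are missed by 3.2 kcal/mol on the mean; for 37% of them the estimate lies within two kcal/mol. This reaction's calculated barrier is 8.9 kcal/mol. That lies inside the span of the card's middle eight tenths. The estimate missed by 2.1 kcal/mol, too low; that is smaller than the card's mean error of 3.2 kcal/mol. At the saddle point, C7-C5 measures 2.31 Å to 2.45 Å in eight of ten of the card's reactions; the estimate, their median, is 2.40 Å, the calculated length 2.37 Å, 0.03 Å apart; S9-C4 measures 2.55 Å to 2.75 Å in eight of ten of the card's reactions; the estimate, their median, is 2.65 Å, the calculated length 2.54 Å, 0.11 Å apart. Of the two forming bonds, estimate and calculation have the same one as the longer: S9-C4. The saddle point is early, judged by how far the bond changes have come.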